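`C[C:1]1=[C:5](Cl)[CH2:3][C:2](=[O:9])[CH2:6]1>>C[C:1]([C:5](Cl)=[CH2:3])=[CH2:6].[C-:2]#[O+:9]` is the chloro member, `C[C:1]1=[C:5](c2ncco2)[CH2:3][C:2](=[O:9])[CH2:6]1>>C[C:1]([C:5](c1ncco1)=[CH2:3])=[CH2:6].[C-:2]#[O+:9]` the oxazol-2-yl member. As drawn, from left to right, either reaction is a cheletropic loss of carbon monoxide from a cyclic ketone to a diene.

Same in both: the reactant is a five-membered cyclic ketone with one double bond in the ring and a methyl group on that double bond. Going round the ring, C2 is the carbonyl carbon with O9 on it, and it stands between two methylene carbons, C3 and C6. C3 is bonded to C5, C6 to C1, and C5-C1 is the ring double bond, with the methyl group on C1. Two bonds break, C3-C2 and C6-C2, and these are the bonds that hold the carbonyl carbon in the ring. C3-C5 rises to a double bond, C1-C6 rises to a double bond, C2-O9 rises to a triple bond, and C5-C1 drops to a single bond. C2 and O9 leave as carbon monoxide, a product of both members. The other product is an open-chain diene with C3 and C6 as its methylene ends. The one change is the group on C5: a chlorine atom in the chloro member, an oxazol-2-yl ring in the oxazol-2-yl member. C5 stands at neither end of a breaking bond; it is a carbon of the ring double bond, bonded to C3, which loses its bond to C2. The group stays on C5 in the diene.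

A gap is called only where it is larger than 1.0 kcal/mol; for either member a barrier is the height above the reactant at its lowest located minimum; all barriers here come from one level, B3LYP-D3(BJ)/def2-SVP, in the gas phase; one set of geometries, from B3LYP-D3(BJ)/def2-SVP, serves both kinds of energy, and the harmonic frequencies come from there too; for the free energies every molecule counts as an ideal gas at 1 atm and 298.15 K. In electronic energy the barrier is 55.9 kcal/mol for the chloro member and 56.8 kcal/mol for the oxazol-2-yl member; with 0.9 kcal/mol between the two, the barriers are too close to call. In free energy one finds a barrier of 53.0 kcal/mol for the chloro member and of 54.2 kcal/mol for the oxazol-2-yl member: the two lie 1.2 kcal/mol apart, and the chloro member has the lower barrier. Going from electronic energy to free energy, the barrier of the chloro member moves by -2.9 kcal/mol, that of the oxazol-2-yl member by -2.6 kcal/mol; the gap between the two, counted as the oxazol-2-yl member's barrier less the chloro member's, changes from +0.9 kcal/mol to +1.2 kcal/mol, by 0.3 kcal/mol. With 320 pairs of 264 reactions of this class counted, barriers move by 3.0 kcal/mol in the median, gaps by 0.3 kcal/mol, each taken without its sign; in eight of ten pairs the gap moves by 0.8 kcal/mol at most; 131 of the pairs have a gap that is called in electronic energy: in free energy the order is kept in 111 of these, turned round in none and too close to call in 20; this pair is one of those counted. Should a further pair of this class come up, the gap in electronic energy stands for the gap in free energy, give or take 0.8 kcal/mol in eight cases of ten; a single barrier is another matter: its median move, 3.0 kcal/mol, is at least twice the gap's, 0.3 kcal/mol; what is counted is how the change of the kind of energy carries through a pair, not the error of the harmonic treatment. This pair's own move of the gap, 0.3 kcal/mol, lies within the 0.8 kcal/mol of eight in ten; too close to call in electronic energy, the pair's order is called in free energy: the chloro member has the lower barrier.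

How often such an estimate holds was counted on some computed cases of the class; for further cases it may hold less often.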